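Begin at the reactant end of the path and take nothing on trust, least of all the drawing: `C=C/[CH:6]=[N+:8](/C)[O-:2].COCC[C:3]#[CH:9]>>C=C[C@H:6]1[N:8](C)[O:2][C:3](CCOC)=[CH:9]1`.

As drawn, from left to right, this step is a 1,3-dipolar cycloaddition of a nitrone to an alkyne.

Read the left-hand side atom by atom. C6 carries a hydrogen and a vinyl group and is double-bonded to N8. N8 carries a methyl group and a formal positive charge. O2, bonded to N8, carries the formal negative charge. In the second partner, C3 and C9 are joined by a triple bond: C9 is the terminal carbon with its hydrogen, and C3 holds a two-carbon chain that ends in a methoxy group.

Now check the right-hand side against that list. C6 is bonded to C9 and O2 is bonded to C3, so a ring closes. Count its members: C6, N8, O2, C3 and C9, five atoms. The drawing joins the terminal carbon C9 to C6 and the chain-bearing C3 to O2. Two bonds form, C6-C9 and O2-C3. C6-N8 drops to a single bond, and C9-C3 drops to a double bond. N8-O2 is drawn single on both sides. The formal charges on N8 and O2 are gone from the drawing.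

A drawing gives no distances and no energies, so the calculation has to supply them. By bond order is meant the Wiberg bond order in the IAO basis. The setting, unless another is named: electronic energy, B3LYP-D3(BJ)/def2-SVP, the gas phase, with a barrier measured from the complex of the two partners.

Take the two pairs of atoms that must meet, C6 with C9 and O2 with C3. What separates them at a point on the climb, and what does that point cost? 25% of the way along the stretch of the path in which the bonds change, the electronic energy at B3LYP-D3(BJ)/def2-SVP in the gas phase lies 15.0 kcal/mol above the complex of the two partners; C6-C9 measures 2.36 Å (bond order 0.17), O2-C3 measures 2.26 Å (0.17).

Where does the transition state lie? 40% of the stretch of the path in which the bonds change lies before the transition state.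

And what do the bond orders of C6-C9 and O2-C3 say of its position? The two forming bonds have made 33% of their change in bond order at the transition state, on average: by that measure (under 40% early, over 60% late) it is early; where it lies on the way, in per cent of the stretch, is another measure.

How high is that saddle point? The calculation finds a barrier of 17.8 kcal/mol at B3LYP-D3(BJ)/def2-SVP in the gas phase, in electronic energy, above the complex of the two partners. Beside it stands a barrier of 20.0 kcal/mol at ωB97M-V/def2-TZVP//B3LYP-D3(BJ)/def2-SVP in the gas phase, in electronic energy, above the complex of the two partners.

What do C6-C9 and O2-C3 measure on the descent? 74% of the way along the stretch of the path in which the bonds change, the electronic energy at B3LYP-D3(BJ)/def2-SVP in the gas phase lies 2.6 kcal/mol below the complex of the two partners; C6-C9 measures 1.76 Å (bond order 0.81), O2-C3 measures 1.76 Å (0.72).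

The path goes on beyond the point at 74% of that stretch: the energy there is still 34.4 kcal/mol above the minimum at the product end of the path. The calculation puts the whole step at a reaction energy of -37.0 kcal/mol at B3LYP-D3(BJ)/def2-SVP in the gas phase, in electronic energy, between the minima at the two ends of the path.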